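Problem as set: take `C[CH:7]=O.[H]/[N:3]=[NH+:1]\[NH-:2]>>C[C:7](=O)[NH:2][NH:1][NH2:3]`. How high is the barrier, and how long are N2-C7, N3-H7 and C7-H7 at the transition state? The saddle point and the energies are the RGD1 data set's: electronic energies at B3LYP-D3/TZVP in the gas phase, each side as the set optimised it, each molecule on its own. The set assigned the saddle point to this reaction with a trained classifier and reports no path followed from it at a DFT level. Bond orders (Wiberg, IAO basis) and IAO charges are ours, at B3LYP-D3(BJ)/def2-SVP on the set's geometries.

Solution. Read the drawings before anything else. The aldehyde `C[CH:7]=O` carries H7 on its carbonyl carbon C7. The three-nitrogen partner `[H]/[N:3]=[NH+:1]\[NH-:2]` has N1 in the middle with a formal positive charge, N2 at one side with a formal negative charge, and N3 at the other side, drawn double-bonded to N1. In the product `C[C:7](=O)[NH:2][NH:1][NH2:3]` the chain sits on the acyl carbon. So N2-C7 forms, N3-H7 forms and C7-H7 breaks. The reacting atoms N2, N1, N3, H7 and C7 make a ring of five at the transition state.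

What would one say without numbers? The forecaster reasoned that the three-nitrogen partner is high in energy and has a nucleophilic terminus. It thought that the formyl bond to hydrogen is comparatively weak. The forecaster argued that breaking a sigma bond to hydrogen should nevertheless cost something beyond an attack on a pi bond, so a moderate barrier was expected. A strong release of energy was expected, so C7-H7 should be only moderately stretched. The forecaster pictured N2-C7 as still long, since the ring with a hydrogen in transfer would keep the heavy atoms apart.

Now the energies. The calculation gives a barrier above the separate reactants that comes to 33.0 kcal/mol. The blind forecast of 18.0 kcal/mol for the barrier was 15.0 kcal/mol too low. For the two sides set against each other, I note a reaction energy that comes to -33.1 kcal/mol. The way back has a 66.1 kcal/mol reverse barrier above the product.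

Next the geometry. The optimised saddle point shows 2.11 Å for N2-C7 and 1.37 Å for N3-H7 and 1.36 Å for C7-H7 at the transition state. On the new bond to carbon: the forecast of 2.25 Å for N2-C7 was 0.14 Å too long, which counts as a hit. For the bond that gives up its hydrogen, the forecast of 1.30 Å for C7-H7 was 0.06 Å too short, which counts as a hit.

How far have the bonds changed in that one picture? In bond-order terms, the three forming and breaking bonds have made 41% of their change in bond order on average. Note to self on position: the saddle point is central.

The answer: a barrier of 33.0 kcal/mol above the separate reactants at B3LYP-D3/TZVP; N2-C7 at 2.11 Å and N3-H7 at 1.37 Å and C7-H7 at 1.36 Å at the transition state.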